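I start with what is drawn. The trimethylsilyl member is `C[Si](C)(C)[N:4]=[N+:9]=[N-:1].N#CC[CH:3]=[CH2:6]>>C[Si](C)(C)[N:4]1[N:9]=[N:1][C@@H:3](CC#N)[CH2:6]1`. The other member carries `[N-:1]=[N+:9]=[N:4]c1ccc(F)cc1` as its azide, and the alkene stays `[CH2:6]=[CH:3]CC#N`. The one group that varies sits on N4. N4 is a reacting atom: N4-C6 forms. At the other end of the azide, N1 carries no group, and N1-C3 forms in the same step. N9 stands between N4 and N1. On the alkene, C6 is a methylene end and C3 bears the cyanomethyl arm. C6-C3 drops to a single bond, and N4-N9 drops to a single bond. The product is a ring of five atoms. I commit to that reading: the varied group stands directly on an atom that gains a bond.

Before any number, I take the blind forecast. The forecaster reasoned that the azide would act as the donor toward the alkene. It reasoned that electropositive silicon would make the azide a stronger donor. The forecaster thought the 4-fluorophenyl ring would pull the lone pair of N4 into the ring and weaken the azide as a donor. It argued that bending the azide would also sacrifice conjugation in the 4-fluorophenyl member, while the trimethylsilyl member would have none to lose. The forecaster expected the lower barrier for the trimethylsilyl member and guessed a definite size for the gap.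

I need the convention now: unless something else is named, an energy here is an electronic energy at ωB97M-V/def2-TZVP on geometries from B3LYP-D3(BJ)/def2-SVP in the gas phase and a barrier is counted from the separated molecules. The blind forecast that the trimethylsilyl member would have the lower barrier does not hold: the barrier in electronic energy above the separated molecules at ωB97M-V/def2-TZVP//B3LYP-D3(BJ)/def2-SVP in the gas phase for the trimethylsilyl member, 19.7 kcal/mol, is higher than that for the 4-fluorophenyl member, 17.8 kcal/mol. The blind forecast of 2.0 kcal/mol for the gap by which the trimethylsilyl member would lie below the other, both barriers taken in electronic energy above the separated molecules at ωB97M-V/def2-TZVP//B3LYP-D3(BJ)/def2-SVP in the gas phase, came out 3.9 kcal/mol too large. As computed, the barrier in electronic energy above the separated molecules at ωB97M-V/def2-TZVP//B3LYP-D3(BJ)/def2-SVP in the gas phase of the trimethylsilyl member lies 1.9 kcal/mol above that of the 4-fluorophenyl member. I also note a second pair of barriers: the barrier in electronic energy above the separated molecules at B3LYP-D3(BJ)/def2-SVP in the gas phase for the 4-fluorophenyl member, 11.7 kcal/mol, is lower than that for the trimethylsilyl member, 13.4 kcal/mol.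

Now I go to the transition states. Bond orders are Wiberg bond orders in the IAO basis and charges are IAO charges, at B3LYP-D3(BJ)/def2-SVP. I take the forming bonds now, N4-C6 and then N1-C3. I begin with the trimethylsilyl member. At the transition state of the trimethylsilyl member, N4-C6 and N1-C3 are about equally far along. Next I set both members side by side. The two members are about the same in the mean share of their change in bond order that the two forming bonds have made, the charge on C6, the charge on C3 and the synchronicity, all at the transition state.

Where does each member end up? The reaction energy in electronic energy between the separate, relaxed molecules of the two sides at ωB97M-V/def2-TZVP//B3LYP-D3(BJ)/def2-SVP in the gas phase for the 4-fluorophenyl member, -31.0 kcal/mol, is lower than that for the trimethylsilyl member, -25.2 kcal/mol.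

I go back to the atom that carries the varied group. The charge on N4 at the transition state of the 4-fluorophenyl member, -0.17 e, is more positive than that at the transition state of the trimethylsilyl member, -0.42 e. I move along the azide to its other end. The charge on N1 at the transition state of the 4-fluorophenyl member, -0.17 e, is more positive than that at the transition state of the trimethylsilyl member, -0.21 e.

Does the charge on N1 at the transition state go along with the barrier here?

In this pair the lower barrier in electronic energy above the separated molecules at ωB97M-V/def2-TZVP//B3LYP-D3(BJ)/def2-SVP in the gas phase goes with the less negative charge on N1 at the transition state.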